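`O=c1o[cH:4][c:8](C(F)(F)F)[cH:5][cH:6]1.[CH:3]#[CH:7]>>O=C1O[C@@H:4]2[C:8](C(F)(F)F)=[CH:5][C@H:6]1[CH:3]=[CH:7]2`

`O=c1o[cH:4][c:8](C(F)(F)F)[cH:5][cH:6]1.O=[N+]([O-])c1ccc([C:7]#[CH:3])cc1>>O=C1O[C@H:4]2[C:8](C(F)(F)F)=[CH:5][C@@H:6]1[CH:3]=[C:7]2c1ccc([N+](=O)[O-])cc1`

The pair shown is made of two reactions of a single class: from left to right as drawn, a Diels-Alder reaction of a 2-pyrone with an alkyne each time.

A single change separates the two structures: the hydrogen on C7 of the hydrogen member is replaced by a 4-nitrophenyl group in the 4-nitrophenyl member. The left-hand side of each reaction holds two molecules. One is identical in both members: a pyrone ring of five carbons and one oxygen, with its carbonyl carbon bonded to the ring oxygen and to C6, and a trifluoromethyl group on C8. The other is an alkyne in which a triple bond joins C3 and C7. The right-hand side of each reaction holds one molecule, a bicyclic lactone in which three six-membered rings share two bridgehead carbons. Two bonds form, C6-C3 and C4-C7, and C4 and C6 become the bridgeheads. Every pair of atoms bonded on the left-hand side remains bonded on the right-hand side. C3-C7 drops to a double bond, C6-C5 and C8-C4 each drop to a single bond, and C5-C8 rises to a double bond. The changed group sits on C7 on both sides, directly on an atom whose bonds change. On the left-hand side C7 is an alkyne carbon; on the right-hand side it is doubly bonded to C3 and singly bonded to C4. Within the 4-nitrophenyl group, the nitro group stands on the phenyl carbon opposite the one bonded to C7, away from the atoms whose bonds change.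

Either member's reaction energy is a difference between the separate, relaxed molecules of the two sides: right-hand side less left-hand side; the four numbers rest on the structures optimised at B3LYP-D3(BJ)/def2-SVP; a difference of 1.0 kcal/mol or less is too close to call; above that, the lower reaction energy is the more negative or less positive one; what is compared throughout is the electronic reaction energy in the gas phase. The hydrogen member's reaction energy at B3LYP-D3(BJ)/def2-SVP amounts to -39.7 kcal/mol, the 4-nitrophenyl member's to -38.7 kcal/mol; with a difference of 1.0 kcal/mol no lower member is named. The reaction energies at B3LYP-D3(BJ)/def2-TZVP are -33.3 kcal/mol (the hydrogen member) and -31.3 kcal/mol (the 4-nitrophenyl member); the difference comes to 2.0 kcal/mol, and the lower value belongs to the hydrogen member. Run the 4-nitrophenyl member's reaction forwards and the hydrogen member's backwards, on paper: the energy of that exchange is the 4-nitrophenyl member's reaction energy less the hydrogen member's. The hydrogen member's reaction energy shifts by +6.4 kcal/mol between B3LYP-D3(BJ)/def2-SVP and B3LYP-D3(BJ)/def2-TZVP; the 4-nitrophenyl member's shifts by +7.4 kcal/mol: the difference goes from +1.0 kcal/mol to +2.0 kcal/mol, a change of 1.0 kcal/mol. For 533 pairs from 315 reactions of the class, signs aside, the median is 7.0 kcal/mol for a reaction energy's shift and 0.5 kcal/mol for a difference's change, and 1.0 kcal/mol bounds the change in eight pairs out of ten; 414 pairs can be ranked at B3LYP-D3(BJ)/def2-SVP, and at B3LYP-D3(BJ)/def2-TZVP the ranking is unchanged in 377, reversed in none and lost, as too close, in 37; this pair was itself counted. On a further pair from this class, the difference at B3LYP-D3(BJ)/def2-TZVP can be put equal to the one at B3LYP-D3(BJ)/def2-SVP, a rule that is off by 1.0 kcal/mol or less eight times out of ten; in 377 of the 414 ranked pairs the lower member stays the same; one reaction energy alone shifts by 7.0 kcal/mol in the median, at least double the 0.5 kcal/mol of a difference; the 1.0 kcal/mol reflects how the differences scatter, not how accurate either level is. Carried over unchanged, this pair's difference would be off by 1.0 kcal/mol, within the 1.0 kcal/mol allowed; at B3LYP-D3(BJ)/def2-SVP no lower member can be named, while at B3LYP-D3(BJ)/def2-TZVP the hydrogen member lies lower.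

How often such an estimate holds was counted on some computed cases of the class; for further cases it may hold less often.

With the geometries unchanged, a better level, ωB97M-V/def2-TZVP, gives reaction energies of -41.0 kcal/mol for the hydrogen member and -40.0 kcal/mol for the 4-nitrophenyl member. By those values the two reaction energies are too close to rank.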